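The reactant `[O:2]1[O:9][O:5][CH2:7][CH2:1]1` is a five-membered ring in which three oxygen atoms stand in a row, O2, O9 and O5, and two methylene groups complete the cycle. C1 is bonded to O2 and C7 to O5, and neither carbon bears anything but hydrogen. In the step to `[O:2]=[CH2:1]` and `[O-:9][O+:5]=[CH2:7]`, C7-C1 breaks and O9-O2 breaks, while O2-C1 rises to a double bond and C7-O5 rises to a double bond.

The forecaster reasoned that the oxygen-oxygen bond between further oxygens would be weak and, mistakenly, that its cleavage would pay for much of the cost, though breaking even a weak bond takes energy. It reasoned that the new carbon-oxygen double bonds would compensate as the ring bonds lengthen. Against this, the forecaster thought that the bond between the methylene carbons would cost real energy, and that nothing on the carbons would stabilise the fragments. For the reaction energy, the forecaster judged that the oxygen-bearing dipolar fragment would lie high in energy, but it thought that the ring would itself be unstable.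

A convention comes before any value: energies are given in electronic energy at M06-2X/def2-TZVP//B3LYP-D3(BJ)/def2-SVP in the gas phase, unless something else is named, and a barrier is counted from the reactant at its lowest located minimum. The saddle point of the ring opening has a barrier in electronic energy above the reactant at its lowest located minimum at M06-2X/def2-TZVP//B3LYP-D3(BJ)/def2-SVP in the gas phase that comes to 29.9 kcal/mol. The blind forecast of 20.0 kcal/mol for the barrier in electronic energy above the reactant at its lowest located minimum at M06-2X/def2-TZVP//B3LYP-D3(BJ)/def2-SVP in the gas phase was 9.9 kcal/mol too low. As to the two sides of the equation, the blind forecast of 6.0 kcal/mol for the reaction energy in electronic energy between the separate, relaxed molecules of the two sides at M06-2X/def2-TZVP//B3LYP-D3(BJ)/def2-SVP in the gas phase was 7.3 kcal/mol too low.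

The same saddle point is then quoted in other kinds of energy. With the vibrational ground level included, going from electronic energy to electronic energy with zero-point energy at B3LYP-D3(BJ)/def2-SVP in the gas phase lowers the barrier, counted from the reactant at its lowest located minimum, by 2.3 kcal/mol. The thermal terms come next, and going from electronic energy to enthalpy at B3LYP-D3(BJ)/def2-SVP in the gas phase lowers the barrier, counted from the reactant at its lowest located minimum, by 2.1 kcal/mol. In the harmonic treatment, going from electronic energy to free energy (harmonic, 1 atm) at B3LYP-D3(BJ)/def2-SVP in the gas phase lowers the barrier, counted from the reactant at its lowest located minimum, by 2.5 kcal/mol. With the low modes handled after Grimme, the ring opening has a barrier in free energy (low modes after Grimme, 1 atm) above the reactant at its lowest located minimum at M06-2X/def2-TZVP//B3LYP-D3(BJ)/def2-SVP in the gas phase that comes to 27.4 kcal/mol. The standard state of a free energy for a dissolved species is a fixed concentration of one mole per litre in place of a fixed gas pressure. On that convention the calculation yields a barrier in free energy (harmonic, 1 M) above the reactant at its lowest located minimum at M06-2X/def2-TZVP//B3LYP-D3(BJ)/def2-SVP in the gas phase that comes to 27.4 kcal/mol. M06-2X/def2-TZVP puts the barriers of this class too high, and here B3LYP-D3(BJ)/def2-SVP happens to be the better guide: in the gas phase it gives this step an electronic barrier of 19.0 kcal/mol above the reactant at its lowest located minimum.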